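How high is the barrier of this step, and which of the many quotable numbers is the barrier?

Start with the drawing: `CO[c:6]1o[cH:8][cH:7][cH:9]1.c1coc(C[CH:3]=[O:1])n1>>CO[C@:6]12O[C@H:8]([CH:7]=[CH:9]1)[O:1][C@H:3]2Cc1ncco1`. C6 carries the methoxy group and is bonded to the ring oxygen of the furan. C8 is the other ring carbon on that oxygen, and it bears a hydrogen. C3 is the aldehyde carbon, double-bonded to O1, and a methylene group links it to the oxazole ring. Two bonds form, C6-C3 and C8-O1. C3-O1 drops to a single bond, C6-C9 and C7-C8 drop to single bonds, and C9-C7 rises to a double bond. At the transition state the reacting atoms form a ring of six atoms, in the exo arrangement.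

As drawn, from left to right, this step is a hetero-Diels-Alder reaction of a diene with a heterodienophile.

The forecaster reasoned that the methoxy group would ease the reaction of the ring. It thought that losing the aromatic character of the furan would be the main price. It also judged that a carbonyl group would be a weak partner. For the overall energy, the forecaster argued that the same loss would count against the product. It assumed that trading a carbon-oxygen pi bond for a sigma bond would pay poorly. The new oxygen-rich centres at C6 and C8 should win some of that back, leaving a step that would release some energy.

Now fix the convention: here the level is ωB97M-V/def2-TZVP//B3LYP-D3(BJ)/def2-SVP in the gas phase, energies are told in electronic energy and a barrier is measured from the separated molecules, save where something else is named. On that footing the saddle point stands at a barrier of 23.9 kcal/mol above the separated molecules, in electronic energy at ωB97M-V/def2-TZVP//B3LYP-D3(BJ)/def2-SVP in the gas phase. On this height, the blind forecast of 29.0 kcal/mol for the barrier in electronic energy above the separated molecules at ωB97M-V/def2-TZVP//B3LYP-D3(BJ)/def2-SVP in the gas phase came out 5.1 kcal/mol too high.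

That is one number among several for the same saddle point. Zero-point energy is the vibrational energy that a molecule keeps even in its lowest state. With that term included, the calculation has a barrier of 25.4 kcal/mol above the separated molecules, in electronic energy with zero-point energy at ωB97M-V/def2-TZVP//B3LYP-D3(BJ)/def2-SVP in the gas phase. Enthalpy brings a barrier of 24.6 kcal/mol above the separated molecules, in enthalpy at ωB97M-V/def2-TZVP//B3LYP-D3(BJ)/def2-SVP in the gas phase. Free energy is the next kind, with a barrier of 39.4 kcal/mol above the separated molecules, in free energy (harmonic, 1 atm) at ωB97M-V/def2-TZVP//B3LYP-D3(BJ)/def2-SVP in the gas phase. The low-mode treatment gives a barrier of 39.9 kcal/mol above the separated molecules, in free energy (low modes after Grimme, 1 atm) at ωB97M-V/def2-TZVP//B3LYP-D3(BJ)/def2-SVP in the gas phase. A change of standard state then yields a barrier of 38.0 kcal/mol above the separated molecules, in free energy (low modes after Grimme, 1 M) at ωB97M-V/def2-TZVP//B3LYP-D3(BJ)/def2-SVP in the gas phase. The harmonic counterpart is a barrier of 37.5 kcal/mol above the separated molecules, in free energy (harmonic, 1 M) at ωB97M-V/def2-TZVP//B3LYP-D3(BJ)/def2-SVP in the gas phase.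

Next, the starting point of the count. The two partners can first form a complex, and that zero gives a barrier of 29.2 kcal/mol above the complex of the two partners, in electronic energy at ωB97M-V/def2-TZVP//B3LYP-D3(BJ)/def2-SVP in the gas phase. From the same complex, free energy comes out as a barrier of 31.7 kcal/mol above the complex of the two partners, in free energy (low modes after Grimme, 1 M) at ωB97M-V/def2-TZVP//B3LYP-D3(BJ)/def2-SVP in the gas phase. Counted from the complex of the two partners the barrier in electronic energy at B3LYP-D3(BJ)/def2-SVP in the gas phase is 9.1 kcal/mol higher than counted from the separated molecules. The depth of the complex is no sharp number here: in a double-zeta basis close partners borrow each other's basis functions, and that lowers both the complex and the transition state by a few kcal/mol against the separated molecules.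

Finally, where does the step lead? The path ends with a reaction energy that comes to 2.4 kcal/mol between the minima at the two ends of the path, in electronic energy at ωB97M-V/def2-TZVP//B3LYP-D3(BJ)/def2-SVP in the gas phase. The geometry method shows a reaction energy that comes to 9.8 kcal/mol between the minima at the two ends of the path, in electronic energy at B3LYP-D3(BJ)/def2-SVP in the gas phase. The step also has a reaction energy that comes to -4.1 kcal/mol between the separate, relaxed molecules of the two sides, in electronic energy at ωB97M-V/def2-TZVP//B3LYP-D3(BJ)/def2-SVP in the gas phase. The blind forecast of -7.0 kcal/mol for the reaction energy in electronic energy between the separate, relaxed molecules of the two sides at ωB97M-V/def2-TZVP//B3LYP-D3(BJ)/def2-SVP in the gas phase came out 2.9 kcal/mol too low.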